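2-pyridyl member: `O=[C:3]1[CH:2]=[C:4](c2ccccn2)[C@@H:5]1F>>O=[C:3]=[CH:2]/[C:4](c1ccccn1)=[CH:5]\F`. 4-pyridyl member: `O=[C:3]1[CH:2]=[C:4](c2ccncc2)[C@@H:5]1F>>O=[C:3]=[CH:2]/[C:4](c1ccncc1)=[CH:5]\F`.

Taken from left to right as drawn, the one reaction is an electrocyclic ring opening of a cyclobutenone to a vinylketene and so is the other.

Same core in the 2-pyridyl member and the 4-pyridyl member, so start there. Each left-hand side is a four-membered ring with a ketone and a fluorine on it. Ring order: C3, C2, C4, C5, with the carbonyl oxygen on C3, the fluorine on C5 and a double bond between C2 and C4. Each right-hand side is an open chain of those four carbons, running C3, C2, C4, C5, with the oxygen at the C3 end and the fluorine at the C5 end.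

Bond changes, the same for both members: C3-C5 is lost, which opens the ring. C3-C2 rises to a double bond, so C3 carries two double bonds on the right. C4-C5 rises to a double bond. C2-C4 drops to a single bond.

The changed group is the pyridyl ring. On each side it stands directly on C4, an atom whose bonds change, next to C2 and C5, and two bonds from C3. The two members differ in the place of the ring nitrogen: in the 2-pyridyl member it is next to the ring carbon bonded to C4, and in the 4-pyridyl member it is across the ring from that carbon.

Lower means more negative or less positive, and a lower member is named only where the two differ by more than 1.0 kcal/mol; the four reaction energies are electronic energies, computed for the gas phase; a reaction energy is, for both members, the difference between the reactant and the product, each at its lowest located minimum, left-hand side subtracted from right-hand side; at neither level is a structure relaxed again: reactants and products stand as optimised at B3LYP-D3(BJ)/def2-SVP.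

The 2-pyridyl member has a reaction energy of -4.1 kcal/mol at B3LYP/def2-SVP, the 4-pyridyl member one of -2.6 kcal/mol: the 2-pyridyl member is lower in reaction energy by 1.5 kcal/mol.

The 2-pyridyl member's reaction energy at B3LYP-D3(BJ)/def2-SVP amounts to -4.8 kcal/mol, the 4-pyridyl member's to -3.7 kcal/mol; the 2-pyridyl member's reaction energy is the lower of the two, by 1.1 kcal/mol.

On paper, the 4-pyridyl member's reaction forwards and the 2-pyridyl member's backwards add up to an exchange, whose energy is the 4-pyridyl member's reaction energy less the 2-pyridyl member's.

From B3LYP/def2-SVP to B3LYP-D3(BJ)/def2-SVP, -0.7 kcal/mol is the shift of the 2-pyridyl member's reaction energy and -1.1 kcal/mol that of the 4-pyridyl member's; that takes the difference from +1.5 kcal/mol to +1.1 kcal/mol: a change of 0.4 kcal/mol.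

Within the class (350 counted pairs from 307 reactions), a reaction energy shifts by 0.6 kcal/mol in the median, a difference by 0.4 kcal/mol (sizes only); eight in ten differences change by 0.8 kcal/mol at most; a lower member is named at B3LYP/def2-SVP in 253 pairs; at B3LYP-D3(BJ)/def2-SVP that member stays lower in 238, gives way in none, and the call is too close in 15; this pair is part of that count.

Looking ahead to the next pair of this class, the difference at B3LYP/def2-SVP is kept as the estimate at B3LYP-D3(BJ)/def2-SVP, with 0.8 kcal/mol either way covering eight cases out of ten; the lower member stays the lower in 238 of 253 pairs that can be ranked; the 0.4 kcal/mol of a difference compares with 0.6 kcal/mol for a reaction energy on its own: larger, though not double; agreement between the two settings is counted; the accuracy of either level is a separate matter.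

This pair's own difference changes by 0.4 kcal/mol between the two settings, within the rule's 0.8 kcal/mol; the 2-pyridyl member stays the lower member, at B3LYP/def2-SVP and at B3LYP-D3(BJ)/def2-SVP.

How often such an estimate holds was counted on some computed cases of the class; for further cases it may hold less often.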